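For `O=[N+]([O-])c1cccc([C:5]2=[C:9](Cl)[C@H:1]3CC[C@@H:2]2[C:3]3=[O:7])c1>>[O+:7]#[C-:3].O=[N+]([O-])c1cccc([C:5]2=[CH:2]CC[CH:1]=[C:9]2Cl)c1`, which bonds must be broken and made among C1, C2, C3, C5, C9 and O7, and how high is the barrier? As drawn, from left to right, this step is a cheletropic loss of carbon monoxide from a cyclic ketone to a diene.

The two bonds that break are C1-C3 and C2-C3, the single bonds that tie the carbonyl carbon C3 to the rest of the skeleton. No pair of atoms that stands apart in the reactant becomes bonded; every other change is a change of order between atoms already joined.

The reactant is a bridged bicyclic ketone. Its bridgehead carbons, C1 and C2, each bear one hydrogen and are linked in three ways: through C3 alone, which carries O7; through two methylene groups; and through C9 and C5, which are joined by a double bond. C9 bears a chlorine atom. C5 bears a phenyl ring with a nitro group meta to C5.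

With C3 gone, a six-membered ring of C1, C9, C5, C2 and the two methylene carbons remains, now with no bridge across it. C9-C5 drops to a single bond. C1-C9 rises to a double bond. C5-C2 rises to a double bond. The ring thus holds two double bonds joined through C9-C5, and C1 and C2 are now alkene carbons, each still bearing its hydrogen. C3 and O7 leave as carbon monoxide: C3-O7 rises to a triple bond, drawn with a formal negative charge on C3 and a formal positive charge on O7.

Both barriers are electronic energies in the gas phase, counted from the reactant at its lowest located minimum, on geometries from B3LYP-D3(BJ)/def2-SVP. At M06-2X/def2-TZVP this step's barrier is 36.4 kcal/mol, at ωB97M-V/def2-TZVP 38.6 kcal/mol: a move by +2.2 kcal/mol. In its class, 378 steps computed alike, the same change comes to +2.4 kcal/mol in the median and to between +2.0 kcal/mol and +2.7 kcal/mol in eight of ten: this step lies inside that span. Add the class's median to a barrier at M06-2X/def2-TZVP: in eight of ten or more of these steps the sum lay within 0.4 kcal/mol of the barrier at ωB97M-V/def2-TZVP; on a next step of the class allow for as much. Tried on this step: 38.8 kcal/mol expected, 38.6 kcal/mol found at ωB97M-V/def2-TZVP: off by 0.2 kcal/mol, inside the allowance.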